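Question: for the step `[NH:5]=[CH2:9].C#[C:3][CH:8](C)[NH2:1]>>[H]/[N:1]=[CH:8]\C.C#[C:3][CH2:9][NH2:5]`, how far apart do two kinds of calculation put its barrier, where does this step stand among its class, and what is to be allowed for on a next step of that class?

What is called its class here: steps of two public data sets, computed anew, whose bonds form, break and change in order between the same elements and in the same pattern as this one's.

The bonds to be made are C9-C3 and N5-H1, and the bonds to be broken are C3-C8 and H1-N1. C8-N1 rises to a double bond, and C9-N5 drops to a single bond. One reactant is methanimine: N5 bears one hydrogen and is double-bonded to C9, and C9 bears two hydrogens. The other reactant is a primary amine: N1 bears two hydrogens, H1 among them, and is singly bonded to C8. C8 bears one hydrogen, a methyl group and an ethynyl group. C3 is the inner carbon of that ethynyl group, and the terminal carbon bears one hydrogen. Neither reactant holds a ring as drawn, and neither carries a formal charge. H1 leaves N1 for N5, and C3 leaves C8 for C9. One product is an imine, with the new double bond C8-N1: C8 bears its hydrogen and the methyl group, and N1 bears one hydrogen. The other product is a primary amine, with the new bonds C9-C3 and N5-H1: C9 now bears the ethynyl group, and N5 bears two hydrogens. At the saddle point the reacting atoms C9, C3, C8, N1, H1 and N5, in that order, form a ring of six atoms.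

On geometries from B3LYP-D3(BJ)/def2-SVP throughout: electronic energies in the gas phase, with barriers from the separated molecules.

This step's barrier is 50.5 kcal/mol at M06-2X/def2-TZVP and 53.3 kcal/mol at ωB97M-V/def2-TZVP: it moves by +2.8 kcal/mol.

Over 88 steps of the class, computed alike, that change has a median of +1.9 kcal/mol; its middle eight tenths run from +0.4 kcal/mol to +2.6 kcal/mol: this step lies over the upper end of that span.

A next step of this class computed alike: its barrier at M06-2X/def2-TZVP plus the class's median, give or take 1.5 kcal/mol, is what to expect at ωB97M-V/def2-TZVP: it held in eight of ten or more of these steps.

On this step itself 50.5 kcal/mol with the median added gives 52.4 kcal/mol, 0.9 kcal/mol from the 53.3 kcal/mol at ωB97M-V/def2-TZVP: within that allowance; that allowance is the span's longer side: a step can lie beyond the nearer end of the span and within the allowance; with nothing added the two barriers lie 2.8 kcal/mol apart; this step is itself among the 88 steps counted.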